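`COC(=O)[CH:1]=[N+:5]=[N-:3].FC(F)(F)[C:4]#[N:6]>>COC(=O)[C@@H:1]1[N:5]=[N:3][N:6]=[C:4]1C(F)(F)F`

`[CH2:1]=[N+:5]=[N-:3].FC(F)(F)[C:4]#[N:6]>>FC(F)(F)[C:4]1=[N:6][N:3]=[N:5][CH2:1]1`

The pair shown is made of two reactions of a single class: from left to right as drawn, a 1,3-dipolar cycloaddition of a diazo compound to a cyano group each time.

One group separates the two reactions: where the methoxycarbonyl member has a methoxycarbonyl group on C1, the hydrogen member has a hydrogen atom. In each member the left-hand side holds two molecules. One is the diazo compound, with C1 doubly bonded to N5 and N5 doubly bonded to the terminal N3, a positive formal charge on N5 and a negative one on N3. The other, common to both members, has C4 triply bonded to N6 and a trifluoromethyl group on C4. The right-hand side holds one molecule, with a ring of five atoms running C1, N5, N3, N6, C4. Two bonds form, C1-C4 and N3-N6, and they close the ring. C1-N5 drops to a single bond. C4-N6, a triple bond on the left-hand side, is a double bond on the right-hand side. The formal charges on N5 and N3 are gone. The changed group stands directly on C1, an atom whose bonds change: on the left-hand side at the carbon end of the diazo unit, on the right-hand side on the ring carbon between N5 and C4.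

Both reaction energies are defined alike: the difference between the separate, relaxed molecules of the two sides, with the left-hand side subtracted; the level B3LYP-D3(BJ)/def2-SVP and electronic energy are common to the four reaction energies; reaction energies are ranked with their signs, the more negative being the lower, and not ranked at 1.0 kcal/mol or less apart; reactants and products keep their gas-phase structures, and the solvent model is applied to these in a single-point calculation.

Taken in the gas phase, the reaction energy is -8.6 kcal/mol in the methoxycarbonyl member's case and -18.9 kcal/mol in the hydrogen member's; the difference comes to 10.3 kcal/mol, and the lower value belongs to the hydrogen member.

In a conductor-like polarizable continuum model of toluene, -9.4 kcal/mol is computed as the reaction energy of the methoxycarbonyl member, -20.8 kcal/mol as that of the hydrogen member; the hydrogen member's reaction energy is the lower of the two, by 11.4 kcal/mol.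

Run the hydrogen member's reaction forwards and the methoxycarbonyl member's backwards, on paper: the energy of that exchange is the hydrogen member's reaction energy less the methoxycarbonyl member's.

On going from the gas phase to the conductor-like model of toluene the reaction energy of the methoxycarbonyl member shifts by -0.8 kcal/mol, the one of the hydrogen member by -1.9 kcal/mol; the difference was -10.3 kcal/mol and becomes -11.4 kcal/mol: a change of 1.1 kcal/mol.

In this class, where 47 pairs of 39 reactions are counted, the median sizes are 0.8 kcal/mol for the shift of a reaction energy and 0.5 kcal/mol for the change of a difference; in eight pairs out of ten the change stays at 1.3 kcal/mol or less; ranking is possible in the gas phase for 38 pairs: in the conductor-like model of toluene the ranking comes out the same in 29, opposite in none, too close to call in 9; this pair is part of that count.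

If a further pair from the class is to be judged, take the difference as it stands in the gas phase and use that value in the conductor-like model of toluene: eight pairs out of ten stay within 1.3 kcal/mol; the ranking is kept in 29 of 38 ranked pairs; the 0.5 kcal/mol of a difference compares with 0.8 kcal/mol for a reaction energy on its own: larger, though not double; the accuracy of the continuum model is not what these counts test.

Carried over unchanged, this pair's difference would be off by 1.1 kcal/mol, within the 1.3 kcal/mol allowed; in the gas phase as in the conductor-like model of toluene, the lower reaction energy belongs to the hydrogen member.

How often such an estimate holds was counted on some computed cases of the class; for further cases it may hold less often.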